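When people quote "the barrier" for this step, which number do they actually mean?

Let us begin with the groups in the drawing, `C[C:2](C)([C:9]#[CH:3])[O:4][S@:7](=O)c1ccc(C(F)(F)F)cc1>>C[C:2](C)=[C:9]=[CH:3][S:7](=O)(c1ccc(C(F)(F)F)cc1)=[O:4]`. C2 carries two methyl groups, and it is bonded to O4 and to the alkyne carbon C9. The far end of that alkyne is C3, which holds a hydrogen. O4 is bonded to the sulfur S7, and S7 bears a second oxygen and a benzene ring with a trifluoromethyl group opposite the sulfur.

As drawn, from left to right, this step is a [2,3] rearrangement of a propargyl sulfinate to an allenyl sulfone.

Reading across the arrow, C3-S7 forms and C2-O4 breaks. C2, C9, C3, S7 and O4 are the reacting atoms, and they form a ring of five atoms at the transition state. That saddle point brings up the questions you are really asking. How high does it stand? Does its height change from one kind of energy to the next? And from which minimum does the count begin?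

Take the convention first: unless something else is named, an energy here is an electronic energy at ωB97M-V/def2-TZVP on geometries from B3LYP-D3(BJ)/def2-SVP in the gas phase and a barrier is counted from the reactant at its lowest located minimum. The calculation places the step at a barrier of 30.5 kcal/mol at ωB97M-V/def2-TZVP//B3LYP-D3(BJ)/def2-SVP in the gas phase, in electronic energy, above the reactant at its lowest located minimum.

Now walk through the kinds of energy, one at a time, starting from that bare electronic value. The first rung is a barrier of 29.4 kcal/mol at ωB97M-V/def2-TZVP//B3LYP-D3(BJ)/def2-SVP in the gas phase, in electronic energy with zero-point energy, above the reactant at its lowest located minimum. The second rung is a barrier of 29.2 kcal/mol at ωB97M-V/def2-TZVP//B3LYP-D3(BJ)/def2-SVP in the gas phase, in enthalpy, above the reactant at its lowest located minimum. Next stands a barrier of 30.0 kcal/mol at ωB97M-V/def2-TZVP//B3LYP-D3(BJ)/def2-SVP in the gas phase, in free energy (harmonic, 1 atm), above the reactant at its lowest located minimum. The treatment of the low modes then enters, and the step has a barrier of 29.7 kcal/mol at ωB97M-V/def2-TZVP//B3LYP-D3(BJ)/def2-SVP in the gas phase, in free energy (low modes after Grimme, 1 atm), above the reactant at its lowest located minimum.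

The standard state of a free energy for a dissolved species is the fixed reference concentration to which every species is referred, so the choice of that reference belongs to the number quoted. Taken at the other standard state, the step shows a barrier of 30.0 kcal/mol at ωB97M-V/def2-TZVP//B3LYP-D3(BJ)/def2-SVP in the gas phase, in free energy (harmonic, 1 M), above the reactant at its lowest located minimum. With the low modes treated the same way, it shows a barrier of 29.7 kcal/mol at ωB97M-V/def2-TZVP//B3LYP-D3(BJ)/def2-SVP in the gas phase, in free energy (low modes after Grimme, 1 M), above the reactant at its lowest located minimum.

Now the starting point. The reactant is one molecule, so there are no separated partners to count from. The minimum at the reactant end of the path offers a starting point of its own, and from there the calculation counts a barrier of 30.3 kcal/mol at ωB97M-V/def2-TZVP//B3LYP-D3(BJ)/def2-SVP in the gas phase, in electronic energy, above the minimum at the reactant end of the path.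

Last, where the step leads. The step ends with a -1.7 kcal/mol reaction energy at B3LYP-D3(BJ)/def2-SVP in the gas phase, in electronic energy, between the minima at the two ends of the path. The calculation also has a -13.3 kcal/mol reaction energy at ωB97M-V/def2-TZVP//B3LYP-D3(BJ)/def2-SVP in the gas phase, in electronic energy, between the minima at the two ends of the path.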